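How do these two molecules become one ring, and how high is the barrier on the way there?

Let us begin at the reactant end of the path and read the drawing atom by atom: `CC/[CH:4]=[N+:8](/C)[CH2-:2].C/[CH:6]=[CH:1]/OC(F)(F)F>>CC[C@@H:4]1[N:8](C)[CH2:2][C@@H:1](OC(F)(F)F)[C@@H:6]1C`.

As drawn, from left to right, this step is a 1,3-dipolar cycloaddition of an azomethine ylide to an alkene.

Take `CC/[CH:4]=[N+:8](/C)[CH2-:2]`. N8 carries a methyl group and the formal positive charge, and it is joined to two further carbons. C4 is double-bonded to N8 and bears an ethyl group. C2 is a methylene end on N8 and carries the formal negative charge. Now take `C/[CH:6]=[CH:1]/OC(F)(F)F`. C6 and C1 are joined by a double bond. C6 bears a methyl group, and C1 bears the oxygen of the trifluoromethoxy group.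

Reading across the arrow, two bonds form, C4-C6 and C2-C1. C4-N8 drops to a single bond. C6-C1 drops to a single bond as well. The ring that closes holds five atoms, C4, N8, C2, C1 and C6, and it stands in `CC[C@@H:4]1[N:8](C)[CH2:2][C@@H:1](OC(F)(F)F)[C@@H:6]1C`. In that ring N8 links C4 and C2, and C2 is now a ring methylene between N8 and C1. The ethyl group stays on C4, the methyl groups stay on N8 and C6, and the trifluoromethoxy group stays on C1. The path followed here is the exo one. Endo and exo go by the alkene's methyl group here, and not by its ether group.

A word on the numbers that come. The bond orders are of Wiberg's kind, in the IAO basis. The setting, unless another is named: electronic energy, B3LYP-D3(BJ)/def2-SVP, the gas phase, with a barrier measured from the complex of the two partners. The path runs in one stage.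

Now look at the two pairs of atoms that the new bonds join, C4 with C6 and C2 with C1. At 3% of the stretch of the path in which the bonds change, the electronic energy at B3LYP-D3(BJ)/def2-SVP in the gas phase is 2.9 kcal/mol above the complex of the two partners, with C4-C6 at 2.91 Å (bond order 0.07), C2-C1 at 2.83 Å (0.08).

Where does the transition state lie? The transition state comes at 38% of the stretch of the path in which the bonds change.

How high does it stand? The climb to it is a 5.6 kcal/mol barrier at B3LYP-D3(BJ)/def2-SVP in the gas phase, in electronic energy, above the complex of the two partners. Beside it stands a 7.3 kcal/mol barrier at ωB97M-V/def2-TZVP//B3LYP-D3(BJ)/def2-SVP in the gas phase, in electronic energy, above the complex of the two partners.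

How far have the bond changes come at that point? Judged by how far the bond changes have come at the transition state, 24% on average (under 40% early, over 60% late), the transition state is early; the per cent of the stretch says where it lies on the way, which is another measure.

Then look once more at C4-C6 and C2-C1, the two bonds that form in this step. At 50% of the stretch of the path in which the bonds change, the electronic energy at B3LYP-D3(BJ)/def2-SVP in the gas phase is 4.0 kcal/mol above the complex of the two partners, with C4-C6 at 2.43 Å (bond order 0.38), C2-C1 at 2.22 Å (0.43).

The path goes on beyond the point at 50% of that stretch: the energy there is still 62.4 kcal/mol above the minimum at the product end of the path. The calculation gives a -58.4 kcal/mol reaction energy at B3LYP-D3(BJ)/def2-SVP in the gas phase, in electronic energy, between the minima at the two ends of the path.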